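Both reactions start from the same dipole, `C=CC[N+:1](=[CH2:5])[O-:8]`, and in both it adds across a terminal alkene. The step, drawn for the propyl member, is `C=CC[N+:1](=[CH2:5])[O-:8].CCC[CH:3]=[CH2:4]>>C=CC[N:1]1[CH2:5][CH2:4][C@H:3](CCC)[O:8]1`. Two bonds form, C5-C4 and O8-C3, and a ring of five atoms closes that holds N1, C5, C4, C3 and O8. The allyl group on N1 stands untouched in both.

Only the alkene differs. The propyl member has `CCC[CH:3]=[CH2:4]`, with a propyl group on C3; the isopropoxy member has `CC(C)O[CH:3]=[CH2:4]`, with an isopropoxy group on C3, attached through its oxygen. The varied group sits directly on an atom that gains a bond, and C4 bears hydrogens only. What does the exchange do to the barrier? What differs at the transition state, and at which atoms?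

Unless something else is named, barriers are counted from the separated molecules and given in electronic energy, in the gas phase, at ωB97M-V/def2-TZVP//B3LYP-D3(BJ)/def2-SVP. In the calculation, going from the propyl member to the isopropoxy member lowers the barrier in electronic energy above the separated molecules at ωB97M-V/def2-TZVP//B3LYP-D3(BJ)/def2-SVP in the gas phase by 2.1 kcal/mol, from 12.4 kcal/mol to 10.3 kcal/mol. Taken at the level used for the geometries, the barrier in electronic energy above the separated molecules at B3LYP-D3(BJ)/def2-SVP in the gas phase for the isopropoxy member, 4.5 kcal/mol, is lower than that for the propyl member, 7.1 kcal/mol.

Now the transition states, each of them endo with its own group as the reference and each with the reacting atoms in a ring of five atoms. Bond orders are Wiberg bond orders in the IAO basis and charges are IAO charges, at B3LYP-D3(BJ)/def2-SVP. The transition state is early in both members. The group stands on C3. What charge does C3 carry at the transition state? The charge on C3 at the transition state of the propyl member, -0.06 e, is more negative than that at the transition state of the isopropoxy member, 0.11 e. C4 is the other alkene carbon, bound for C5. For that atom, the charge on C4 at the transition state of the isopropoxy member, -0.36 e, is more negative than that at the transition state of the propyl member, -0.33 e. How evenly do the bonds change? Across the step, the synchronicity at the transition state of the propyl member, 0.92, is larger than that at the transition state of the isopropoxy member, 0.83. Turning to the forming bonds as a pair and to C5, the two members are about the same in the mean share of their change in bond order that the two forming bonds have made and the charge on C5, all at the transition state.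

The step ends in the rings `C=CCN1CC[C@H](CCC)O1` and `C=CCN1CC[C@@H](OC(C)C)O1`. For that end point, the reaction energy in electronic energy between the separate, relaxed molecules of the two sides at ωB97M-V/def2-TZVP//B3LYP-D3(BJ)/def2-SVP in the gas phase for the propyl member, -37.3 kcal/mol, is higher than that for the isopropoxy member, -40.8 kcal/mol.

One atom of the dipole remains: O8, the oxygen that bonds to C3 and that carries the formal negative charge in `C=CC[N+:1](=[CH2:5])[O-:8]`. In the optimised structures, the charge on O8 at the transition state of the isopropoxy member, -0.50 e, is more negative than that at the transition state of the propyl member, -0.45 e. Does the charge on O8 at the transition state go along with the barrier here? In this pair the lower barrier in electronic energy above the separated molecules at ωB97M-V/def2-TZVP//B3LYP-D3(BJ)/def2-SVP in the gas phase goes with the more negative charge on O8 at the transition state.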